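In `[N-:5]=[N+:7]=[O:8].c1cncc(C[C:3]#[CH:6])c1>>c1cncc(C[c:3]2[o:8][n:7][n:5][cH:6]2)c1`, a methylene group sits on C3 of the alkyne and a hydrogen on C6, the terminal carbon; the methylene links C3 to a pyridine ring.

As drawn, from left to right, this step is a 1,3-dipolar cycloaddition of nitrous oxide to an alkyne.

What does the other molecule bring? Nitrous oxide is a chain of three atoms, N5, N7 and O8, joined by two double bonds as drawn. N5 at one end carries a formal negative charge, N7 in the middle a formal positive one, and O8 at the other end none. Neither end bears a substituent.

Which bonds are made? Two bonds form: O8-C3 joins the oxygen end of the chain to the carbon with the methylene group, and N5-C6 joins the nitrogen end to the carbon with the hydrogen.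

What is new in the product? `c1cncc(C[c:3]2[cH:6][n:5][n:7][o:8]2)c1` holds a five-membered ring of one oxygen, two nitrogens and two carbons, and it carries no formal charges. C3-C6, a triple bond in the alkyne, is now a bond of that ring.

On geometries from B3LYP-D3(BJ)/def2-SVP throughout: electronic energies in the gas phase, with barriers from the separated molecules.

Between M06-2X/def2-TZVP and ωB97M-V/def2-TZVP this step's barrier moves by -3.2 kcal/mol: from 31.5 kcal/mol to 28.3 kcal/mol. Of its class 119 steps are computed alike: for them that move has a median of -3.2 kcal/mol, and eight of ten lie between -3.5 kcal/mol and -3.0 kcal/mol: this step lies inside that span. On a next step computed alike the M06-2X/def2-TZVP barrier and the class's median together estimate the barrier that ωB97M-V/def2-TZVP would give, allowance 0.3 kcal/mol: no fewer than eight of ten counted steps lay within the allowance. If nothing is added, this step's barrier at M06-2X/def2-TZVP is 3.2 kcal/mol off the one at ωB97M-V/def2-TZVP; the sum with the median is 28.3 kcal/mol, 0.0 kcal/mol the distance left: within the allowance. This step is one of the 119 steps counted.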